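Let us start with what the forecaster has on the board and what it lacks. It has the two drawn molecules, the product, the bonds that change, and the method to be used; it has no energy, no length and no bond order from the calculation. To fix the names, partner A is `O=[CH:6][NH:2]O`, which bears N2 and C6, and partner B is `C/[CH:3]=[CH:9]\N`, which bears C3 and C9. The whole step reads `C/[CH:3]=[CH:9]\N.O=[CH:6][NH:2]O>>C[CH:3]([CH:9](N)[CH:6]=O)[NH:2]O`. From the drawing alone we see what must happen. C9-C6 forms, C3-N2 forms, and N2-C6 breaks. C9 carries the amino group and C3 the methyl group; C6 is the formyl carbon and N2 carries the hydroxyl group. The four reacting atoms close a ring of four atoms at the transition state.

Now the reasoning behind the guesses. The forecaster reasoned that adding a single bond across a double bond through so small a ring should be an unfavourable arrangement of orbitals, so that the barrier would lie above the values usual for pericyclic steps. It thought that the amino group would push electron density toward C3, and it thought that N2 would be a poor electrophile for that carbon. The forecaster judged that the contact between C9 and C6 should be the more developed of the two new ones. It expected the hydroxyl group to make N2 a somewhat better leaving group, and it expected the carbonyl oxygen to take up developing negative charge. The forecaster concluded that none of this would lift the basic cost of the small ring. Both new bonds should still be long at the saddle point, in the forecaster's view. Overall it pictured a transition state that would stand midway in bond reorganisation.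

We turn to the geometry. At the optimised saddle point we find C9-C6 measuring 1.78 Å at the transition state. On this carbon-carbon distance, the forecast of 2.20 Å for C9-C6 came out 0.42 Å too long. For reference, the path closes with C9-C6 measuring 1.53 Å at the product end of the path. The other new contact appears as C3-N2 measuring 2.16 Å at the transition state. The forecast of 2.02 Å for C3-N2 came out 0.14 Å too short, which counts as a hit. The bond that has to go starts as N2-C6 measuring 1.36 Å at the reactant end of the path and appears as N2-C6 measuring 1.54 Å at the transition state.

Before we ask how much bonding these distances carry, a convention: by bond order is meant the Wiberg bond order in the IAO basis, by charge the IAO charge, at B3LYP-D3(BJ)/def2-SVP. The calculation assigns a C9-C6 bond order of 0.59 at the transition state and a C3-N2 bond order of 0.30. Counted as progress, C9-C6 has covered 63% of the way to its product bond order, while C3-N2 has covered 29% of the way to its product bond order. For the bond being cleaved, N2-C6 has covered 34% of the way to its product bond order. Across the set, the three forming and breaking bonds have made 42% of their change in bond order on average. Where this places the saddle point on the path is our next question: the blind forecast that the transition state would be central holds: this is a central transition state.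

How high is the climb? For the energies, the level is ωB97M-V/def2-TZVP//B3LYP-D3(BJ)/def2-SVP in the gas phase and the energies are given in electronic energy, unless something else is named; a barrier is counted from the separated molecules. The computed path passes over a 46.0 kcal/mol barrier in electronic energy above the separated molecules at ωB97M-V/def2-TZVP//B3LYP-D3(BJ)/def2-SVP in the gas phase. As to that height, the blind forecast of 52.0 kcal/mol for the barrier in electronic energy above the separated molecules at ωB97M-V/def2-TZVP//B3LYP-D3(BJ)/def2-SVP in the gas phase came out 6.0 kcal/mol too high.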